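Start with the drawn structures. The dipole `CC(=O)[N-:9][N+:7](C)=[CH2:2]` has a bare methylene carbon, C2, double-bonded to the positively charged N7, which also carries a methyl group. Next to N7 sits the negatively charged N9, and N9 bears an acetyl group. The alkene `CCC[CH:1]=[CH2:8]` is a terminal one: C1 carries the propyl chain and C8 is the unsubstituted methylene end. In the product `CCC[C@H:1]1[CH2:2][N:7](C)[N:9](C(C)=O)[CH2:8]1` a five-membered ring has closed. C2-C1 forms and N9-C8 forms, while C2-N7 drops to a single bond and C1-C8 drops to a single bond. The transition state located for this step is the exo one.

How high is the climb, judged from the structures alone? The forecaster reasoned that the acetyl group steadies the negative charge on N9 and so should dull that end of the dipole. It reasoned also that the alkene has no conjugating group, so that neither orbital pairing would be especially good. From this a middling barrier was expected. For the reaction energy, the forecaster argued that two sigma bonds replace two pi bonds and that the saturated ring should be relaxed, so that a large release of energy was expected.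

Now the numbers, and first their convention: what follows is electronic energy at ωB97M-V/def2-TZVP on geometries from B3LYP-D3(BJ)/def2-SVP in the gas phase wherever nothing else is named, with each barrier counted from the separated molecules. For this saddle point the calculation gives a 12.6 kcal/mol barrier in electronic energy above the separated molecules at ωB97M-V/def2-TZVP//B3LYP-D3(BJ)/def2-SVP in the gas phase. On that height, the blind forecast of 17.0 kcal/mol for the barrier in electronic energy above the separated molecules at ωB97M-V/def2-TZVP//B3LYP-D3(BJ)/def2-SVP in the gas phase was 4.4 kcal/mol too high. The ring closure itself comes with a reaction energy of -49.2 kcal/mol in electronic energy between the separate, relaxed molecules of the two sides at ωB97M-V/def2-TZVP//B3LYP-D3(BJ)/def2-SVP in the gas phase. The blind forecast of -36.0 kcal/mol for the reaction energy in electronic energy between the separate, relaxed molecules of the two sides at ωB97M-V/def2-TZVP//B3LYP-D3(BJ)/def2-SVP in the gas phase was 13.2 kcal/mol too high.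

The same saddle point can be quoted in other kinds of energy. With zero-point energy included it is a 13.8 kcal/mol barrier in electronic energy with zero-point energy above the separated molecules at ωB97M-V/def2-TZVP//B3LYP-D3(BJ)/def2-SVP in the gas phase. As an enthalpy it is a 13.3 kcal/mol barrier in enthalpy above the separated molecules at ωB97M-V/def2-TZVP//B3LYP-D3(BJ)/def2-SVP in the gas phase. The free energy is a different matter: the computed value is a 26.7 kcal/mol barrier in free energy (harmonic, 1 atm) above the separated molecules at ωB97M-V/def2-TZVP//B3LYP-D3(BJ)/def2-SVP in the gas phase. Treating the low modes differently leads to a 27.3 kcal/mol barrier in free energy (low modes after Grimme, 1 atm) above the separated molecules at ωB97M-V/def2-TZVP//B3LYP-D3(BJ)/def2-SVP in the gas phase. The standard state of a free energy for dissolved species is a fixed concentration of one mole per litre for every species, in place of a fixed gas pressure. With that standard state the two treatments give a 24.8 kcal/mol barrier in free energy (harmonic, 1 M) above the separated molecules at ωB97M-V/def2-TZVP//B3LYP-D3(BJ)/def2-SVP in the gas phase and a 25.4 kcal/mol barrier in free energy (low modes after Grimme, 1 M) above the separated molecules at ωB97M-V/def2-TZVP//B3LYP-D3(BJ)/def2-SVP in the gas phase.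

Last comes the choice of method on unchanged geometries: the barrier in electronic energy above the separated molecules in the gas phase, always with the saddle point and the minima on both sides as optimised at B3LYP-D3(BJ)/def2-SVP, comes to 7.3 kcal/mol at B3LYP-D3(BJ)/def2-SVP, 10.8 kcal/mol at B3LYP-D3(BJ)/def2-TZVP, 9.7 kcal/mol at M06-2X/6-31G(d), 6.4 kcal/mol at PBE0-D3(BJ)/def2-SVP and 12.6 kcal/mol at ωB97M-V/def2-TZVP. Against the geometry's own method, going from B3LYP-D3(BJ)/def2-SVP to B3LYP-D3(BJ)/def2-TZVP//B3LYP-D3(BJ)/def2-SVP, in electronic energy in the gas phase, raises the barrier, counted from the separated molecules, by 3.5 kcal/mol. Likewise, going from B3LYP-D3(BJ)/def2-SVP to M06-2X/6-31G(d)//B3LYP-D3(BJ)/def2-SVP, in electronic energy in the gas phase, raises the barrier, counted from the separated molecules, by 2.4 kcal/mol. Finally, going from B3LYP-D3(BJ)/def2-SVP to PBE0-D3(BJ)/def2-SVP//B3LYP-D3(BJ)/def2-SVP, in electronic energy in the gas phase, moves the barrier, counted from the separated molecules, by 0.9 kcal/mol, which counts as about the same.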